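With `CC/C=[C:8](\[NH2+:1]c1ccc(C#N)cc1)[O-:5].[OH2:2]>>CC/C=[C:8](\[NH:1]c1ccc(C#N)cc1)[OH:5].[OH2:2]` on the board, the forecaster reasoned that a direct jump of a proton from N1 to O5 would be awkward, since the two charged atoms would have to reach across C8. Let us read the drawing slowly before we follow that thought. N1 carries a positive formal charge, the hydrogen H1 and a ring with a cyano group in the para position. O5 carries a negative formal charge. Both atoms are attached to C8, which is doubly bonded to the next carbon of the propyl-derived chain. As drawn, from left to right, this step is a proton transfer step of an addition of a nitrogen nucleophile to a heterocumulene (the proton moves in the zwitterion over one relay molecule). Partner A is `CC/C=[C:8](/[O-:5])[NH2+:1]c1ccc(C#N)cc1`, which bears N1, O5, C8 and H1, and partner B is `[OH2:2]`, which bears O2 and H2. As drawn, H1-N1 and O2-H2 break while H1-O2 and O5-H2 form, all in the same step.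

The forecaster reasoned that partner B should bridge the gap, taking H1 through O2 while handing H2 to O5. It argued that the para cyano group would make H1-N1 very acidic. It thought that O5 would be a strong base. It concluded that neutralising the charges should make the step clearly exergonic. It expected proton hops around a ring of this kind to need little electronic help. The forecaster reasoned that the barrier should come mainly from the cost of assembling the bridge. For the geometry, it expected the passage of H2 to O5 to trail the donation of H1. The forecaster inferred that O2-H2 should be stretched only mildly, with O5-H2 still some way from complete. The forecaster concluded that the transition state would be early, because the step should be exergonic and the protons should stay close to their reactant positions.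

Now we turn from the reasoning to the calculation, and we begin with the energies. What follows is free energy (harmonic, 1 atm) at ωB97M-V/def2-TZVP on geometries from B3LYP-D3(BJ)/ma-def2-SVP (with p functions on hydrogen) in a conductor-like polarizable continuum model of water wherever nothing else is named, with each barrier counted from the separated molecules; the geometries were optimised in that medium too. Between the two sides of the step the calculation places a -18.4 kcal/mol reaction energy in free energy (harmonic, 1 atm) between the separate, relaxed molecules of the two sides at ωB97M-V/def2-TZVP//B3LYP-D3(BJ)/ma-def2-SVP (with p functions on hydrogen) in a conductor-like polarizable continuum model of water. How high is the climb on the way there? The path has a barrier in free energy (harmonic, 1 atm) above the separated molecules at ωB97M-V/def2-TZVP//B3LYP-D3(BJ)/ma-def2-SVP (with p functions on hydrogen) in a conductor-like polarizable continuum model of water that comes to 7.5 kcal/mol. The blind forecast of 6.0 kcal/mol for the barrier in free energy (harmonic, 1 atm) above the separated molecules at ωB97M-V/def2-TZVP//B3LYP-D3(BJ)/ma-def2-SVP (with p functions on hydrogen) in a conductor-like polarizable continuum model of water was 1.5 kcal/mol too low, which counts as a hit.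

Next we take the transition state apart into its two partners. Partner A carries an electronic distortion energy of partner A of 15.0 kcal/mol at B3LYP-D3(BJ)/ma-def2-SVP (with p functions on hydrogen) in a conductor-like polarizable continuum model of water. Partner B carries an electronic distortion energy of partner B of 17.8 kcal/mol at B3LYP-D3(BJ)/ma-def2-SVP (with p functions on hydrogen) in a conductor-like polarizable continuum model of water. Between the two stands an electronic interaction energy of -35.3 kcal/mol between the two distorted partners at the transition state at B3LYP-D3(BJ)/ma-def2-SVP (with p functions on hydrogen) in a conductor-like polarizable continuum model of water.

Now the bonds themselves, beginning with the one that partner B gives up. Here we read an O2-H2 distance of 1.00 Å at the reactant end of the path and then an O2-H2 distance of 1.18 Å at the transition state. The forecast of 1.15 Å for O2-H2 was 0.03 Å too short, which counts as a hit. Let us walk over to the oxygen that receives H2. On O5 we have an O5-H2 distance of 0.99 Å at the product end of the path, set against an O5-H2 distance of 1.25 Å at the transition state. The forecast of 1.30 Å for O5-H2 was 0.05 Å too long, which counts as a hit. The other proton, H1, still needs a look. It has an H1-N1 distance of 1.05 Å at the reactant end of the path and then an H1-N1 distance of 1.22 Å at the transition state. On the receiving side of that proton, the optimised structure has an H1-O2 distance of 1.30 Å.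

What remains is the question of how far each bond has come, and for that we need a measure: the bond orders are of Wiberg's kind, in the IAO basis and the charges are IAO charges, at B3LYP-D3(BJ)/ma-def2-SVP (with p functions on hydrogen). The two bonds being made show a bond order of 0.37 for H1-O2 at the transition state and a bond order of 0.41 for O5-H2. The two being given up show a bond order of 0.51 for H1-N1 and a bond order of 0.47 for O2-H2. At the carbon we find a bond order of 1.21 for C8-O5. The oxygen on that carbon carries -0.65 e on O5 at the reactant end of the path and then -0.60 e on O5 at the transition state.

We can now walk along the whole relay. The path runs in one stage, and along the path O5-H2 and O2-H2 change together. Around H1, H1-O2 stands at 35% of its change in bond order at the transition state, and H1-N1 stands at 33% of its change in bond order. Around H2, O5-H2 stands at 45% of its change in bond order, and O2-H2 stands at 43% of its change in bond order. The forecast that the passage of H2 would trail the donation of H1 does not hold: by this measure H2 is ahead. Over the whole ring of atoms, the four forming and breaking bonds have made 39% of their change in bond order on average. The blind forecast that the transition state would be early holds: the transition state is early.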